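What sits on the atoms that react? The step as drawn is `COC(=O)[c:6]1[n:10][n:1][cH:3][n:7][n:5]1.CS[C:4]#[C:2]C>>COC(=O)[C@@:6]12[N:10]=[N:1][C@@H:3]([N:7]=[N:5]1)[C:4](SC)=[C:2]2C`. In the ring of six atoms, C6 carries the ester group and lies between N5 and N10, while C3 carries a hydrogen and lies between N1 and N7. On the alkyne, C4 carries the methylthio group and C2 the methyl group.

What has to change? C6-C2 forms, and C3-C4 forms. C2-C4 is drawn triple on the left and double on the right. N5-N7 and N10-N1 each rise to a double bond, and C6-N5, C6-N10, N7-C3 and N1-C3 are drawn single in the product. The step drawn here, read from left to right, is a Diels-Alder reaction of an azine with an alkyne.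

What could be foreseen from the structures alone? The forecaster reasoned that the ester group on C6 would pull down the empty orbital of the ring. The sulfur lone pair on C4 was expected to push up the occupied orbital of the alkyne. The forecaster judged that this pairing should give a barrier below that of an unactivated alkyne with a plain tetrazine. The forecaster argued that the two new bonds would be paid for with one alkyne pi bond and the stabilisation of the ring. It expected a product clearly below the reactants, with those costs cutting into the gain.

Before any number is trusted, what does the word barrier refer to here? The setting, unless another is named: electronic energy, ωB97M-V/def2-TZVP//B3LYP-D3(BJ)/def2-SVP, the gas phase, with a barrier measured from the separated molecules. The climb to the saddle point comes out as a barrier of 15.6 kcal/mol in electronic energy above the separated molecules at ωB97M-V/def2-TZVP//B3LYP-D3(BJ)/def2-SVP in the gas phase. On that climb, the blind forecast of 17.0 kcal/mol for the barrier in electronic energy above the separated molecules at ωB97M-V/def2-TZVP//B3LYP-D3(BJ)/def2-SVP in the gas phase was 1.4 kcal/mol too high, which counts as a hit.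

But must the count begin with the partners apart? They also form a complex, and a count can begin there. From that complex the calculation reaches a barrier of 24.7 kcal/mol in electronic energy above the complex of the two partners at ωB97M-V/def2-TZVP//B3LYP-D3(BJ)/def2-SVP in the gas phase. How far apart do the two zeros lie at the level of the geometries? Counted from the complex of the two partners the barrier in electronic energy at B3LYP-D3(BJ)/def2-SVP in the gas phase is 13.2 kcal/mol higher than counted from the separated molecules. The depth of the complex is no sharp number here: in a double-zeta basis close partners borrow each other's basis functions, and that lowers both the complex and the transition state by a few kcal/mol against the separated molecules.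

Next question: how much of the answer belongs to the choice of level? Keeping the structures of the saddle point and of the minima on both sides as B3LYP-D3(BJ)/def2-SVP gave them, the barrier in electronic energy above the separated molecules in the gas phase is 10.1 kcal/mol at B3LYP-D3(BJ)/def2-SVP, 9.1 kcal/mol at B3LYP-D3(BJ)/6-31G(d), 12.4 kcal/mol at M06-2X/6-31G(d), 15.5 kcal/mol at ωB97X-D/def2-SVP and 15.6 kcal/mol at ωB97M-V/def2-TZVP. One comparison keeps the same functional and swaps the basis set: going from B3LYP-D3(BJ)/def2-SVP to B3LYP-D3(BJ)/6-31G(d)//B3LYP-D3(BJ)/def2-SVP, in electronic energy in the gas phase, moves the barrier, counted from the separated molecules, by 1.0 kcal/mol: the two values count as about the same. A second comparison changes the functional: going from B3LYP-D3(BJ)/def2-SVP to M06-2X/6-31G(d)//B3LYP-D3(BJ)/def2-SVP, in electronic energy in the gas phase, raises the barrier, counted from the separated molecules, by 2.3 kcal/mol. The third concerns yet another functional in the original basis set: going from B3LYP-D3(BJ)/def2-SVP to ωB97X-D/def2-SVP//B3LYP-D3(BJ)/def2-SVP, in electronic energy in the gas phase, raises the barrier, counted from the separated molecules, by 5.4 kcal/mol.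

Where does the step lead, once the saddle point is passed? The path ends with a -32.3 kcal/mol reaction energy in electronic energy between the minima at the two ends of the path at ωB97M-V/def2-TZVP//B3LYP-D3(BJ)/def2-SVP in the gas phase. The geometry's own level has a -28.3 kcal/mol reaction energy in electronic energy between the minima at the two ends of the path at B3LYP-D3(BJ)/def2-SVP in the gas phase. The separate molecules show a -41.6 kcal/mol reaction energy in electronic energy between the separate, relaxed molecules of the two sides at ωB97M-V/def2-TZVP//B3LYP-D3(BJ)/def2-SVP in the gas phase. The blind forecast of -22.0 kcal/mol for the reaction energy in electronic energy between the separate, relaxed molecules of the two sides at ωB97M-V/def2-TZVP//B3LYP-D3(BJ)/def2-SVP in the gas phase was 19.6 kcal/mol too high.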